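`n1c2[c:2](cc[nH]2)[c:6]([cH:8]c1)-[c:7]1[nH:4]c(-c2ccccc2)n[c:1]1-[c:3]1ccc(c[cH:5]1)F`
`[cH:19]1[c:11]2c(ccc1)cc[cH:16][c:12]2-[c:20]1[cH:15]c(C(F)(F)F)[n:18][n:17]1-[c:14]1ccc(c[cH:21]1)S(N)(=O)=O`

A single bond from an azole carbon to a carbon of a fused aromatic system is the moving part of each structure: C7-C6 in `n1c2[c:2](cc[nH]2)[c:6]([cH:8]c1)-[c:7]1[nH:4]c(-c2ccccc2)n[c:1]1-[c:3]1ccc(c[cH:5]1)F`, case A, and C20-C12 in `[cH:19]1[c:11]2c(ccc1)cc[cH:16][c:12]2-[c:20]1[cH:15]c(C(F)(F)F)[n:18][n:17]1-[c:14]1ccc(c[cH:21]1)S(N)(=O)=O`, case B. In each the step is a biaryl-type turn through the plane. In case A, C7 lies in an imidazole ring and C6 in a pyridine ring fused to a pyrrole ring; in case B, C20 lies in a pyrazole ring and C12 in a naphthalene unit. The source of both energies and geometries is OrbMol v2 (a neural network potential). Both drawings place an aryl ring beside the moving bond, on a ring carbon of the azole in case A and on a ring nitrogen of the azole in case B. The molecules differ in more than the groups beside the axis. The imidazole of case A carries a para-fluorophenyl ring and a phenyl ring, whereas the pyrazole of case B carries a phenyl ring with a para sulfonamide group and a trifluoromethyl group.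

Next to the axis of case A, N4 bears a hydrogen, C1 bears an aryl ring, C8 bears a hydrogen and C2 belongs to a fused ring. At the top C1 of case A faces C8 and N4 faces C2. The angle between the two ring planes of case A is about 40° at the outset, 3° at the top and about 40° at the finish. C5 is a fluorophenyl carbon bonded to C3, and H8 is the hydrogen on C8. Where C1 of case A passes C8, C5···H8 closes to 2.49 Å at the top. C3 is the fluorophenyl carbon bonded to C1. C3-C1 of case A turns as well on the way.

Around C20-C12 of case B, N17 bears an aryl ring, C15 bears a hydrogen, C11 belongs to a fused ring and C16 bears a hydrogen. In the flat form of case B N17 lines up with C16, and C15 with C11. The twist about C20-C12 of case B moves from about 70° through 2° at the top to about 75°. C14 is the phenyl carbon bonded to N17, and H16 is the hydrogen on C16. On the edge where N17 of case B faces C16, the closest contact at the top is C14···H16 at 2.20 Å. H15 sits on C15, and H19 sits on the naphthalene carbon bonded to C11. On the edge where C15 of case B faces C11, the closest contact at the top is H15···H19 at 1.74 Å. The group joined through C14-N17 of case B turns as well. One saddle point was computed in each molecule, and others may exist. The angle C20-C12-C16 of case B reads 120° at the top, against 119° at the outset and 119° at the finish. The potential approximates ωB97M-V with def2-TZVPD. At the top C20-C12 of case B comes to 1.49 Å; it is 1.48 Å at the outset and 1.48 Å at the finish. Gas-phase electronic energy is meant, counted from the starting form. The two energy profiles contain a barrier of 4.4 kcal/mol for case A and a climb of 13.4 kcal/mol to the saddle point for case B. One starting conformer of each molecule was followed. The end minus the start of case A comes to 0.0 kcal/mol, and the two count as level. The end minus the start of case B comes to 0.0 kcal/mol, and the two count as level. Case A passes over a barrier 9.0 kcal/mol lower than that of case B.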